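`C[C@:1]12[CH:8]=[CH:9][C@H:3]([CH2:4][CH2:5]1)[C:10]([N+](=O)[O-])=[C:6]2C(F)(F)F>>C[c:1]1[cH:8][cH:9][cH:3][c:10]([N+](=O)[O-])[c:6]1C(F)(F)F.[CH2:4]=[CH2:5]`

`O=[N+]([O-])[C:10]1=[C:6](C(F)(F)F)[C@@:1]2(Cl)[CH:8]=[CH:9][C@@H:3]1[CH2:4][CH2:5]2>>O=[N+]([O-])[c:10]1[cH:3][cH:9][cH:8][c:1](Cl)[c:6]1C(F)(F)F.[CH2:4]=[CH2:5]`

Taken from left to right as drawn, each of the two reactions is a retro-Diels-Alder loss of an alkene from a bicyclooctadiene to an arene.

The single change sits on C1: the methyl member carries a methyl group there, the chloro member a chlorine atom. On the left-hand side of both reactions stands one bicyclic diene. C1 and C3 are its bridgeheads, and three bridges link them: C8-C9, drawn double; C10-C6, drawn double, with a nitro group on C10 and a trifluoromethyl group on C6; and the saturated C4-C5. On the right-hand side stand two molecules, a substituted arene and ethene. C1-C5 and C3-C4 break, and they are the two bonds that the right-hand side has lost. C4-C5 rises to a double bond and is the ethene of the right-hand side. The atoms C1, C8, C9, C3, C10 and C6 make up the arene ring. C1-C8, C1-C6, C9-C3 and C3-C10, drawn single on the left, gain double-bond character as ring bonds of the arene. C8-C9 and C10-C6, drawn double on the left, are arene ring bonds on the right. The changed group stands directly on C1, an atom whose bond to C5 breaks. On the left-hand side C1 is a saturated bridgehead carbon; on the right-hand side it is an arene ring carbon, next to C6 and C8. C3, the atom at the far end of the other breaking bond, is the opposite bridgehead and holds a hydrogen.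

In the solvent model no structure is relaxed again: reactants and products stand as optimised in the gas phase; both reaction energies are defined alike: the difference between the separate, relaxed molecules of the two sides, with the left-hand side subtracted; only the medium changes; the reaction energies stay electronic and at B3LYP-D3(BJ)/def2-SVP; which member has the lower, that is the more negative, reaction energy is said only for differences above 1.0 kcal/mol.

In the gas phase, 1.8 kcal/mol is computed as the reaction energy of the methyl member, 3.7 kcal/mol as that of the chloro member: the methyl member is lower in reaction energy by 1.9 kcal/mol.

In a conductor-like polarizable continuum model of acetonitrile the reaction energy of the methyl member is 0.4 kcal/mol and that of the chloro member 3.2 kcal/mol; the difference comes to 2.8 kcal/mol, and the lower value belongs to the methyl member.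

On paper, the chloro member's reaction forwards and the methyl member's backwards add up to an exchange, whose energy is the chloro member's reaction energy less the methyl member's.

Between the gas phase and the conductor-like model of acetonitrile the shifts in reaction energy are -1.4 kcal/mol for the methyl member, -0.5 kcal/mol for the chloro member; the difference reads +1.9 kcal/mol in the gas phase and +2.8 kcal/mol in the conductor-like model of acetonitrile and so changes by 0.9 kcal/mol.

For this class the count runs over 74 pairs, which draw on 79 reactions: one reaction energy shifts by 1.3 kcal/mol and a pair's difference by 0.3 kcal/mol (median sizes); in eight pairs out of ten the difference changes by 0.7 kcal/mol at most; 34 pairs can be ranked in the gas phase, and in the conductor-like model of acetonitrile the ranking is unchanged in 30, reversed in none and lost, as too close, in 4; this pair was itself counted for the class.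

For a pair of the class that was not counted, estimate the difference in the conductor-like model of acetonitrile by the one in the gas phase; eight times out of ten the two lie within 0.7 kcal/mol; in 30 of the 34 ranked pairs the lower member stays the same; for a single reaction energy the median shift is 1.3 kcal/mol: at least twice a difference's 0.3 kcal/mol; whether the continuum model is right in itself, these counts do not say.

In this pair the difference changes by 0.9 kcal/mol, outside the rule's 0.7 kcal/mol; in the gas phase as in the conductor-like model of acetonitrile, the lower reaction energy belongs to the methyl member.

How often such an estimate holds was counted on some computed cases of the class; for further cases it may hold less often.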